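`Cl[C:5]([CH:2]=[CH2:4])=[CH2:3].C/[CH:8]=[CH:1]/C#N`

Two carbon-carbon bonds have to be made: C4-C1 forms and C3-C8 forms. In the drawn structures C2-C5 rises to a double bond, while C4-C2, C5-C3 and C1-C8 each drop to a single bond. No bond is broken outright. The reacting atoms form a ring of six atoms at the transition state, and the shape is exo in both members.

The diene is `C=CC(=C)Cl` in both reactions. Its partner is `C/[CH:8]=[CH:1]/C#N` in the cyano member and `C/[CH:8]=[CH:1]/[N+](=O)[O-]` in the nitro member. The group that varies stands on C1, an atom that takes up one of the new bonds. C8 carries a methyl group in both members. The cyano member reads in full `Cl[C:5]([CH:2]=[CH2:4])=[CH2:3].C/[CH:8]=[CH:1]/C#N>>C[C@H:8]1[CH2:3][C:5](Cl)=[CH:2][CH2:4][C@@H:1]1C#N`.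

What does the exchange of the group on C1 do to the barrier? Does it change the lengths of the new bonds at the saddle point? Where does each reaction end?

The barrier comes up as the opening question, and for it a convention is needed: energies are given in electronic energy at ωB97M-V/def2-TZVP//B3LYP-D3(BJ)/def2-SVP in the gas phase, unless something else is named, and a barrier is counted from the separated molecules. According to the calculation, going from the nitro member to the cyano member raises the barrier in electronic energy above the separated molecules at ωB97M-V/def2-TZVP//B3LYP-D3(BJ)/def2-SVP in the gas phase by 3.4 kcal/mol, from 16.8 kcal/mol to 20.2 kcal/mol.

The varied group stands on C1. The bond to ask about next is C4-C1, set against its counterpart C3-C8. In the optimised structure, C4-C1 at the transition state of the cyano member, 2.42 Å, is longer than C3-C8, 2.12 Å. The other saddle point is read the same way: C4-C1 at the transition state of the nitro member, 2.42 Å, is longer than C3-C8, 2.12 Å.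

How far has each new bond come? A word on the measure: by bond order is meant the Wiberg bond order in the IAO basis, at B3LYP-D3(BJ)/def2-SVP. By that measure, at the transition state of the nitro member, C4-C1 is less advanced than C3-C8.

Where on the path do the two saddle points lie? The computed bond orders say that the transition state is early in both members.

What is left when the two saddle points are laid side by side? In the comparison, the two members are about the same in the C4-C1 distance, the C3-C8 distance, the mean share of their change in bond order that the two forming bonds have made and the synchronicity, all at the transition state.

Where does each reaction end? Both products are cyclohexenes with the chlorine on C5, and the reaction energy in electronic energy between the separate, relaxed molecules of the two sides at ωB97M-V/def2-TZVP//B3LYP-D3(BJ)/def2-SVP in the gas phase for the cyano member, -46.8 kcal/mol, is higher than that for the nitro member, -49.9 kcal/mol.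

How does the barrier look at the level of the geometries themselves? There, the barrier in electronic energy above the separated molecules at B3LYP-D3(BJ)/def2-SVP in the gas phase for the cyano member, 13.9 kcal/mol, is higher than that for the nitro member, 9.7 kcal/mol.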